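`CO[C:7](C)=[C:5]=O.FC[CH:4]=[O:9]`

C7-C4 forms and C5-O9 forms; those are the two new bonds, and nothing else has to be made. C7-C5 drops to a single bond, and C4-O9 drops to a single bond. What do these labels stand for in the molecules? In `CO[C:7](C)=[C:5]=O`, C7 carries a methoxy group and a methyl group and is doubly bonded to C5, which is also doubly bonded to its own oxygen. In `FC[CH:4]=[O:9]`, C4 carries a fluoromethyl group and is doubly bonded to O9. The product `CO[C@@:7]1(C)[C:5](=O)[O:9][C@@H:4]1CF` has a four-membered ring made of C7, C5, O9 and C4, and the oxygen on C5 stays outside that ring as a carbonyl oxygen.

What has to be known before anyone quotes a barrier for this step? The first thing to ask is where the structures came from. The saddle point and the minima on both sides were optimised at B3LYP-D3(BJ)/def2-SVP, and every other level here is a single point on those geometries. A barrier is always a barrier at some level, and that leaves two open questions. What does the dispersion term do to this barrier? And what happens to it at ωB97X-D/6-311+G(d,p)? The convention needs stating here: barriers are counted from the separated molecules; unless something else is named they are given in electronic energy, in the gas phase, at B3LYP-D3(BJ)/def2-SVP.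

Begin with the dispersion term. For this saddle point, at B3LYP-D3(BJ)/def2-SVP, in electronic energy, the D3(BJ) dispersion term lowers the barrier, counted from the separated molecules, by 6.9 kcal/mol. Next comes a level with another functional and another basis set, applied to those geometries as a single point. Going from B3LYP-D3(BJ)/def2-SVP to ωB97X-D/6-311+G(d,p)//B3LYP-D3(BJ)/def2-SVP, in electronic energy in the gas phase, raises the barrier, counted from the separated molecules, by 7.0 kcal/mol.

A shift still leaves open the barrier itself, so how high is it at each of the three levels? The barrier in electronic energy above the separated molecules in the gas phase, always with the saddle point and the minima on both sides as optimised at B3LYP-D3(BJ)/def2-SVP, comes to 9.7 kcal/mol at B3LYP-D3(BJ)/def2-SVP, 16.6 kcal/mol at B3LYP/def2-SVP and 16.7 kcal/mol at ωB97X-D/6-311+G(d,p).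

The barrier describes only the climb to the saddle point. What separates the two ends of the step, the starting molecules and the finished ring? For the minima as optimised, the calculation has a reaction energy of -43.6 kcal/mol in electronic energy between the separate, relaxed molecules of the two sides at B3LYP-D3(BJ)/def2-SVP in the gas phase. Next comes a reaction energy of -37.8 kcal/mol in electronic energy between the separate, relaxed molecules of the two sides at B3LYP/def2-SVP//B3LYP-D3(BJ)/def2-SVP in the gas phase. The third entry is a reaction energy of -43.5 kcal/mol in electronic energy between the separate, relaxed molecules of the two sides at ωB97X-D/6-311+G(d,p)//B3LYP-D3(BJ)/def2-SVP in the gas phase.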